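In `[H]/N=[CH:4]\[CH:6](C)[CH:2](C)/[CH:9]=[N:1]/[H]>>C[CH:6]=[C:4]=N.C/[CH:2]=[CH:9]\[NH2:1]`, the bond N1-H4 has to be made and the bonds H4-C4 and C2-C6 have to be broken. This step is classed by the bonds that change in it: a hydrogen-nitrogen bond forms, a carbon-carbon bond breaks, a carbon-hydrogen bond breaks, two carbon-carbon single bonds become double bonds and a carbon-nitrogen double bond becomes a single bond; the other members are steps that start from one molecule, taken from a public data set and computed anew, that share this pattern. The class takes in which changing bonds share an atom and leaves out all else in a structure; in size the members go up to 9 non-hydrogen atoms.

The reactant is an open-chain diimine: a chain of four carbons, C4, C6, C2 and C9, with an imine group at each end. C4 and C9 are the imine carbons, and each bears one hydrogen; on C4 that hydrogen is H4. The nitrogen on C4 bears one hydrogen, and N1, the imine nitrogen on C9, also bears one hydrogen. C6 and C2, the two inner carbons of the chain, each bear a methyl group and one hydrogen. At the saddle point the reacting atoms N1, H4, C4, C6, C2 and C9 form a ring of six atoms. C6-C4 rises to a double bond in the ketenimine `C[CH:6]=[C:4]=N`, where C4 bears no hydrogen and stands between two double bonds. C9-C2 rises to a double bond and N1-C9 drops to a single bond in the enamine `C/[CH:2]=[CH:9]\[NH2:1]`, where N1 bears two hydrogens, the former H4 among them.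

Both barriers count from the minimum at the reactant end of the path, at B3LYP-D3(BJ)/def2-SVP in the gas phase, with geometries and harmonic frequencies of that level; in this class one molecule passes through the saddle point. The zero-point energy is the vibrational energy left at absolute zero; the saddle point's share less the starting point's is added to the electronic barrier. With zero-point energy the barrier of this step reads 60.3 kcal/mol, in electronic energy 64.8 kcal/mol: they differ by the correction, -4.5 kcal/mol. Four in five of 33 counted steps of the class show a correction from -5.4 kcal/mol to -3.7 kcal/mol, median -4.7 kcal/mol; this step's correction lies inside that range. On a further step of the class take 4.7 kcal/mol off the electronic barrier and keep a margin of 1.0 kcal/mol: that held in at least four of five counted steps. Here: 60.1 kcal/mol with the median correction, 60.3 kcal/mol by the calculation: 0.2 kcal/mol apart, inside the margin. B3LYP-D3(BJ)/def2-SVP puts this step's electronic barrier too low: on the same geometries ωB97M-V/def2-TZVP gives 74.2 kcal/mol.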